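The case is `C/[CH:3]=[CH:1]/[OH:7].N[N:8]=[CH2:2]>>C[CH:3]([N:8](N)[CH3:2])[CH:1]=[O:7]`. As drawn, the first partner `C/[CH:3]=[CH:1]/[OH:7]` carries a hydroxyl group on C1 and a methyl group on C3, with a double bond between these two carbons. The second partner `[CH2:2]=[N:8]N` has a terminal methylene carbon, C2, doubly bonded to N8, and N8 bears an amino group. In the product `C[CH:3]([CH:1]=[O:7])[N:8]([CH3:2])N` the former H7 sits on C2, now a methyl carbon, and N8 is joined to C3, next to an aldehyde group. C2-H7 forms, C3-N8 forms and O7-H7 breaks. C1-O7 rises to a double bond, while C3-C1 drops to a single bond and C2-N8 drops to a single bond. The reacting atoms form a ring of six atoms at the transition state.

The forecaster reasoned that the amino group pushes electron density toward C2 and that C2 should therefore accept a proton from the acidic hydroxyl group. It reasoned that the motion would begin with H7 stretching away from O7 toward C2. Only then, the forecaster thought, would N8 become electrophilic enough for C3 to close the new bond. From this the forecaster concluded that the path would run as a proton-transfer stage and then a bond-forming stage over one saddle point. The forecaster judged that the heavy-atom bond would be behindhand and the proton midway at the saddle point, and it concluded that the transition state would be central. For the barrier, the forecaster argued that carbon should be a poor proton acceptor but that the push of the amino group and the relief of charge through the new bond should bring the cost below that of a classical ene reaction.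

Two conventions are needed for what follows: charges are IAO charges and bond orders are Wiberg bond orders in the IAO basis. In addition, the level is B3LYP-D3(BJ)/def2-SVP in the gas phase and the energies are given in electronic energy, unless something else is named; a barrier is counted from the complex of the two partners.

Where on the path does the saddle point stand? In the calculation, the transition state comes at 20% of the stretch of the path in which the bonds change. The position of H7 between O7 and C2, and the distance from C3 to N8, are the things to inspect just past it: 24% into the stretch of the path in which the bonds change, the electronic energy at B3LYP-D3(BJ)/def2-SVP in the gas phase stands at 37.4 kcal/mol above the complex of the two partners; C2-H7 is 1.19 Å long (bond order 0.69), C3-N8 is 2.47 Å long (0.30), O7-H7 is 1.49 Å long (0.21). Here, just past the saddle point, H7 already lies further toward C2 than the midway position forecast for the saddle point itself. On the location of the saddle point, the blind forecast that the transition state would be central holds: judged by how far the bond changes have come, the transition state is central.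

The sequence of the bond changes comes next. For the transfer of H7 against the heavy-atom bond, along the path O7-H7 changes before C3-N8. Between the two bonds to H7 themselves, the blind forecast that O7-H7 would change before C2-H7 along the path stays open: the calculation does not settle it. The forecast that the path would run in two stages does not hold: the path has a single stage.

At the product end of the stretch the bond to watch is the one from C3 to N8: 99% into the stretch of the path in which the bonds change, the electronic energy at B3LYP-D3(BJ)/def2-SVP in the gas phase stands at 10.9 kcal/mol above the complex of the two partners; C2-H7 is 1.11 Å long (bond order 0.93), C3-N8 is 1.69 Å long (0.87), O7-H7 is 2.20 Å long (0.01).

The height of the climb remains. The path itself has a 37.7 kcal/mol barrier in electronic energy above the complex of the two partners at B3LYP-D3(BJ)/def2-SVP in the gas phase. A single-point evaluation on the same geometries yields a 46.4 kcal/mol barrier in electronic energy above the complex of the two partners at ωB97M-V/def2-TZVP//B3LYP-D3(BJ)/def2-SVP in the gas phase. With regard to that height, the blind forecast of 22.0 kcal/mol for the barrier in electronic energy above the complex of the two partners at B3LYP-D3(BJ)/def2-SVP in the gas phase was 15.7 kcal/mol too low.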